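Let us begin with what the forecaster could see: the structures and the list of bonds that change. It saw no energy, no length and no charge from the calculation. We write the step on the board: `c1c([c:4](c2ccncc2c1)[O-:3])/C=N\C1CCCCC1.[CH3:2][Cl:9]>>c1ncc2c(c1)[c:4](c(/C=N\C1CCCCC1)cc2)[O:3][CH3:2].[Cl-:9]`.

What happens here is a displacement of halide from an alkyl halide by an aryloxide.

On the left we read an oxygen anion, O3, bonded to the ring carbon C4 of a fused bicyclic system, and a methyl carbon, C2, carrying Cl9. On the right O3 and C2 are bonded, and Cl9 stands alone as chloride. The new bond is O3-C2, and C2-Cl9 breaks.

The forecaster pictured O3 attacking C2 from the back, with chloride departing opposite. It reasoned that the charge on O3 would spread into the fused rings and the ortho imine group. The forecaster argued that such an anion would be a softer, weaker base than an alkoxide. It expected this anion to give up stabilisation as charge moved onto the departing chloride. The forecaster thought that the attraction binding the two partners would be a well to climb out of. The forecaster judged the barrier from these two costs. It reasoned that forming a neutral ether and a chloride ion should release energy. The forecaster expected a fairly central transition state, with C2-Cl9 stretched and O3-C2 long. It guessed a figure for each of these two lengths.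

Now we turn to the calculation. The energies and coordinates were taken from OrbMol v2, which is a neural network potential. Gas-phase free energy (low modes treated after Grimme, 298 K, 1 atm) is meant, counted from the complex of both partners, save where noted.

How high is the climb? The calculation gives a 22.2 kcal/mol barrier. The blind forecast of 20.0 kcal/mol for the barrier came out 2.2 kcal/mol too low. The path started from a single initial conformer.

Now the two bonds. GFN2-xTB supplied the Wiberg bond orders and the charges. For the breaking bond we write down C2-Cl9 measuring 1.80 Å at the reactant end and C2-Cl9 measuring 2.33 Å in the transition structure. The guess of 2.17 Å for C2-Cl9 turned out 0.16 Å too short. In the same picture we read a C2-Cl9 bond order of 0.41. Looking at the two partners, the substrate has given up charge at the saddle point, and the chloromethane has taken up charge at the saddle point.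

We come to the forming bond. The saddle point carries an O3-C2 bond order of 0.45 at the saddle point, and beside it stands an O3-C4 bond order of 1.28. On the board go O3-C2 measuring 1.46 Å in the path's last minimum and O3-C2 measuring 1.90 Å in the transition structure. The forecast of 1.98 Å for O3-C2 was 0.08 Å too long. The potential was trained to match ωB97M-V with def2-TZVPD.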